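`C[Si](C)(C)C[n:7]1[n:8][c:5](C)[o:3][c:4]1=O>>C[Si](C)(C)C[N-:7][N+:8]#[C:5]C.O=[C:4]=[O:3]`

`CC(=O)c1ccc(-[n:7]2[n:8][c:5](C)[o:3][c:4]2=O)cc1>>CC(=O)c1ccc([N-:7][N+:8]#[C:5]C)cc1.O=[C:4]=[O:3]`

Read from left to right, both reactions drawn here are of one class: each is a loss of carbon dioxide from a 1,3,4-oxadiazol-2(3H)-one to a nitrile imine.

The single change between the two structures is the group on N7: the (trimethylsilyl)methyl member carries a (trimethylsilyl)methyl group there, the 4-acetylphenyl member a 4-acetylphenyl group. Everything else in the two reactants is identical. Each reactant holds a five-membered ring of two nitrogens, two carbons and one oxygen. Going round it, N7 is bonded to N8, N8 to C5, C5 to O3, O3 to C4, and C4 back to N7. C4 carries an exocyclic carbonyl oxygen, and C5 carries a methyl group. In both reactions two ring bonds break, C5-O3 and N7-C4, and no new bond forms between separate atoms. C5-N8, drawn double in the ring, is drawn triple in the nitrile imine, and C4-O3, drawn single in the ring, is drawn double in the carbon dioxide. The varied group stands directly on N7, an atom that gives up its bond to C4. In the (trimethylsilyl)methyl member a methylene carbon links N7 to the silicon, which bears three methyl groups; in the 4-acetylphenyl member N7 is bonded to a benzene ring carbon, and the acetyl group stands para to it on that ring. The products are carbon dioxide, made of C4, O3 and the carbonyl oxygen, and a nitrile imine in which C5 keeps its methyl group, N8 bears a formal positive charge, and N7 bears a formal negative charge and keeps the varied group.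

One set of geometries, from B3LYP-D3(BJ)/def2-SVP, serves both levels; two barriers that lie 1.0 kcal/mol or less apart count as too close to call; for either member a barrier is the height above the reactant at its lowest located minimum; the kind of energy and the medium stay the same throughout: electronic energy, in the gas phase.

At B3LYP-D3(BJ)/def2-SVP one finds a barrier of 55.0 kcal/mol for the (trimethylsilyl)methyl member and of 53.3 kcal/mol for the 4-acetylphenyl member: the two lie 1.7 kcal/mol apart, and the 4-acetylphenyl member has the lower barrier.

The (trimethylsilyl)methyl member comes to a barrier of 52.5 kcal/mol at B3LYP-D3(BJ)/def2-TZVP, the 4-acetylphenyl member to one of 50.8 kcal/mol: the 4-acetylphenyl member has the lower one, by 1.7 kcal/mol.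

The barriers move by -2.5 kcal/mol for the (trimethylsilyl)methyl member and by -2.5 kcal/mol for the 4-acetylphenyl member between B3LYP-D3(BJ)/def2-SVP and B3LYP-D3(BJ)/def2-TZVP; the gap, the 4-acetylphenyl member's barrier less the (trimethylsilyl)methyl member's, stays at -1.7 kcal/mol: no move, to the tenth.

Taking the counted pairs of the class together, 86 pairs of 41 reactions, the same change of level moves a barrier by 2.5 kcal/mol in the median and a pair's gap by 0.1 kcal/mol, sizes without sign; eight of ten gaps move by 0.4 kcal/mol or less; counted over the 29 pairs whose gap is called at B3LYP-D3(BJ)/def2-SVP: the same order at B3LYP-D3(BJ)/def2-TZVP in 26, the other order in none, too close to call in 3; this pair is among those counted.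

Should a further pair of this class come up, the gap at B3LYP-D3(BJ)/def2-TZVP is usually found within 0.4 kcal/mol of the gap at B3LYP-D3(BJ)/def2-SVP; a single barrier is another matter: its median move, 2.5 kcal/mol, is at least twice the gap's, 0.1 kcal/mol; how true either level is lies outside these numbers.

Worked on this pair: a move of 0.0 kcal/mol, within the 0.4 kcal/mol that eight of ten keep; the 4-acetylphenyl member has the lower barrier at B3LYP-D3(BJ)/def2-SVP and at B3LYP-D3(BJ)/def2-TZVP alike: the order holds.

How often such an estimate holds was counted on some computed cases of the class; for further cases it may hold less often.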